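`[CH2:1]=[N+:3]=[N-:8].C=CCN1C(=O)[CH:9]=[CH:10]C1=O`
`[CH2:1]=[N+:3]=[N-:8].O=C1C=CC(=O)N1C[CH:6]=[CH2:4]`

Which carbon-carbon double bond of `C=CCN1C(=O)C=CC1=O` takes up `C=[N+]=[N-]`, and which way round does it go on?

Start with the small molecule, `[CH2:1]=[N+:3]=[N-:8]`. It is a chain of three atoms, with carbon C1 at one end, N3 in the middle and N8 at the other end. As drawn, N3 carries the formal positive charge and N8 the formal negative one. Both ends must find a new partner, and the new ring must contain all three atoms.

The other molecule offers two sites. One double bond lies inside its five-membered ring, between C9 and C10 in `C=CCN1C(=O)[CH:9]=[CH:10]C1=O`. The other lies at the end of the three-carbon arm on the ring nitrogen, between the inner carbon C6 and the terminal carbon C4 in `O=C1C=CC(=O)N1C[CH:6]=[CH2:4]`.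

That gives three paths. Path 3 uses the ring double bond, `[CH2:1]=[N+:3]=[N-:8].C=CCN1C(=O)[CH:9]=[CH:10]C1=O>>C=CCN1C(=O)[C@@H:9]2[CH2:1][N:3]=[N:8][C@@H:10]2C1=O`: C1-C9 and N8-C10 form, C9-C10 drops to a single bond, and the arm stays untouched in `C=CCN1C(=O)[C@H]2N=NC[C@H]2C1=O`. Paths 2 and 1 leave the ring double bond alone and differ in orientation on the arm. In path 2, `[CH2:1]=[N+:3]=[N-:8].O=C1C=CC(=O)N1C[CH:6]=[CH2:4]>>O=C1C=CC(=O)N1C[C@H:6]1[CH2:1][N:3]=[N:8][CH2:4]1`, C1-C6 and N8-C4 form and C4-C6 drops to a single bond, giving `O=C1C=CC(=O)N1CC1CN=NC1`. In path 1, `[CH2:1]=[N+:3]=[N-:8].O=C1C=CC(=O)N1C[CH:6]=[CH2:4]>>O=C1C=CC(=O)N1C[C@H:6]1[N:8]=[N:3][CH2:1][CH2:4]1`, C1-C4 and N8-C6 form and C4-C6 drops to a single bond, giving `O=C1C=CC(=O)N1C[C@@H:6]1[CH2:4][CH2:1][N:3]=[N:8]1`. In all three, C1-N3 drops to a single bond.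

Two questions are open. How far have the new bonds come at each transition state, and how high does each transition state stand above the common start?

Take the bonds. In each path the reacting atoms form a ring of five atoms. Bond orders are Wiberg bond orders in the IAO basis and charges are IAO charges, at B3LYP-D3(BJ)/def2-SVP. On the ring double bond, C1-C9 has made 38% of its change in bond order at the transition state of path 3, and N8-C10 has made 25% of its change in bond order. On the arm, with C1 going to the inner carbon, C1-C6 has made 37% of its change in bond order at the transition state of path 2, and N8-C4 has made 31% of its change in bond order. With the orientation reversed, C1-C4 has made 39% of its change in bond order at the transition state of path 1, and N8-C6 has made 28% of its change in bond order. Placed on the path as a whole, the transition state is early in all three paths.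

Now the heights, all from one zero. What follows is electronic energy at ωB97M-V/def2-TZVP on geometries from B3LYP-D3(BJ)/def2-SVP in the gas phase wherever nothing else is named, with each barrier counted from the separated molecules. In rising order of the barrier in electronic energy above the separated molecules at ωB97M-V/def2-TZVP//B3LYP-D3(BJ)/def2-SVP in the gas phase: path 3, 7.7 kcal/mol; path 1, 13.9 kcal/mol; path 2, 15.0 kcal/mol.

Which path does that single out? Path 3 is favoured over path 1, of the paths computed. The barrier in electronic energy above the separated molecules at ωB97M-V/def2-TZVP//B3LYP-D3(BJ)/def2-SVP in the gas phase of path 3 lies 6.2 kcal/mol below that of path 1. For the other orientation on the arm, the barrier in electronic energy above the separated molecules at ωB97M-V/def2-TZVP//B3LYP-D3(BJ)/def2-SVP in the gas phase of path 3 lies 7.3 kcal/mol below that of path 2.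

What do the three products come to? In rising order of the reaction energy in electronic energy between the separate, relaxed molecules of the two sides at ωB97M-V/def2-TZVP//B3LYP-D3(BJ)/def2-SVP in the gas phase: path 2, -41.0 kcal/mol, and path 1, -40.5 kcal/mol, and path 3, -40.3 kcal/mol, about the same.

What sets the transition states apart in their charges? N8 is the natural atom to ask about, as it carries the formal negative charge in the drawn reactant and appears in all three paths. At the saddle points the calculation has it like this: in rising order of the charge on N8 at the transition state: path 1, -0.12 e, and path 2, -0.10 e, about the same; path 3, -0.05 e.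

And the carbons that are being joined? On the ring double bond, the calculation places -0.26 e on C1 at the transition state of path 3, -0.18 e on C9 and -0.24 e on C10. With C1 going to C6 on the arm, the charges are -0.29 e on C1 at the transition state of path 2, -0.15 e on C6 and -0.32 e on C4. With C1 going to C4, they are -0.27 e on C1 at the transition state of path 1, -0.28 e on C4 and -0.19 e on C6.

One span remains to be named for the barriers: the series covers a range of 7.3 kcal/mol between the lowest and the highest value of the barrier in electronic energy above the separated molecules at ωB97M-V/def2-TZVP//B3LYP-D3(BJ)/def2-SVP in the gas phase in the series. The optimised geometries bring a second set of barriers to place beside these. The ring double bond comes to a barrier of 4.1 kcal/mol in electronic energy above the separated molecules at B3LYP-D3(BJ)/def2-SVP in the gas phase on path 3. The arm with C1 going to C6 comes to a barrier of 10.4 kcal/mol in electronic energy above the separated molecules at B3LYP-D3(BJ)/def2-SVP in the gas phase on path 2. With C1 going to C4, the arm comes to a barrier of 9.4 kcal/mol in electronic energy above the separated molecules at B3LYP-D3(BJ)/def2-SVP in the gas phase on path 1.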